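I take the step as drawn: `c1cccc(c1)C[CH:8][c:3]1cc(C(c2sccc2)=O)ccc1O.[CH:2](=[CH2:5])C#N>>c1(C(=O)c2ccc(O)[c:3]([C@@H:8]([CH2:5][CH:2]C#N)Cc3ccccc3)c2)cccs1`. The forecaster pictured a carbon radical at C8 reaching for an electron-poor alkene.

The drawing shows an addition of a carbon radical to an alkene that carries an acceptor group.

I read the drawing next. C8 bears one hydrogen and a benzyl group, and it hangs on ring carbon C3. C5 is the methylene end of the acrylonitrile. C2 carries the cyano group. One bond forms, C8-C5. C5-C2 becomes single.

Now the forecaster's reasoning on the barrier. The forecaster reasoned that the radical at C8 was delocalised into the ring. It expected that stabilisation to be largely lost at the saddle point. So the barrier should stand above that of a simple alkyl radical. The forecaster argued that the hydroxyl group on the ring would make the radical slightly more nucleophilic. It judged the acyl group unable to conjugate directly with the radical centre. It expected the benzyl group on C8 to raise the cost of pyramidalisation modestly. Polar matching with the alkene should lower the barrier somewhat.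

The forecaster expected an exothermic step, though less so than for an alkyl radical. It reasoned that a stabilised benzylic radical would be exchanged for a moderately stabilised radical beside the cyano group. That should place the transition state moderately early to central. The forming bond should then be somewhat shorter than in very reactive radical additions.

The energy came last. The forecaster reasoned from an electronic barrier counted from the separated partners. It expected a zero at the weakly bound pair to add the lost attraction. The forecaster assumed that a tighter transition state would add a little more through the free-energy correction.

Now I turn to the calculation.

The origin of both energies and geometries is OrbMol v2, a neural network potential.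

The scale is gas-phase free energy (low modes after Grimme, 1 atm and 298 K), from the complex of both partners.

How high is the climb? The calculation finds a barrier of 9.3 kcal/mol. The blind forecast of 13.0 kcal/mol for the barrier lies 3.7 kcal/mol over the calculated value. The start is one located arrangement of the partners, in one conformer, which need not be the lowest.

For the whole step I write down a reaction energy that comes to -13.6 kcal/mol from start to end of the path.

Now the two bonds that change order. I note a C3-C8 length of 1.40 Å in the path's first minimum and C5-C2 at 1.33 Å at the path's start. Those compare with C3-C8 at 1.44 Å at the saddle and C5-C2 at 1.36 Å at the saddle. I also have C3-C8 at 1.51 Å at the product end and C5-C2 at 1.49 Å at the path's product end.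

Then the new bond. That one shows C8-C5 at 1.55 Å at the path's product end. The number I came for is C8-C5 at 2.20 Å at the transition state. The forecast of 2.28 Å for C8-C5 is 0.08 Å longer than the calculated value. The potential aims to copy ωB97M-V/def2-TZVPD.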